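I start with what the forecaster had in front of it: the structures, the bonds that change, the level and the medium. It had no number of the calculation. It could see no length, no charge and no energy. I take the drawing as it stands: `COC(=O)c1ccc([C:7](=[O:3])[SiH3:1])cc1>>COC(=O)c1ccc([C:7][O:3][SiH3:1])cc1`. As drawn, from left to right, this step is a 1,2-shift of silicon from carbon to oxygen in an acylsilane.

I read the bonds off one at a time. On the left, Si1 is bonded to C7, and C7 is double-bonded to O3. On the right, Si1 is bonded to O3, and C7 is left with O3 and its ring carbon. Si1-O3 forms. Si1-C7 breaks. C7-O3 drops to a single bond. The ester group at the far end of the ring stays as drawn. That settles the drawing, and I move on to the forecaster's thinking.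

The forecaster reasoned that the product would be a carbene. The forecaster judged that such a step would be uphill. A saddle point on an uphill profile should resemble the product. The forecaster concluded that this one would be late. Si1-C7 should be well stretched there, and Si1-O3 should be short already. The forecaster pictured Si1 bridging C7 and O3 in a compact arrangement. The barrier should pay for that bridged geometry and for building the carbene.

Now I turn to the calculation, one item at a time. I begin with the bond that forms. For this new bond, the optimised structure has an Si1-O3 distance of 1.73 Å at the product end of the path. Back along the path I find an Si1-O3 distance of 1.82 Å at the transition state. On this distance, the forecast of 1.90 Å for Si1-O3 was 0.08 Å too long, which counts as a hit.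

The bond that breaks comes next. The computed geometries put it at an Si1-C7 distance of 1.95 Å at the reactant end of the path, and then at an Si1-C7 distance of 2.06 Å at the transition state. The forecast of 2.25 Å for Si1-C7 was 0.19 Å too long.

Distances are settled, so I want the electrons. Bond orders are Wiberg bond orders in the IAO basis and charges are IAO charges, at B3LYP-D3(BJ)/def2-SVP. I take the two bonds that are drawn as changing partners. The saddle structure shows Si1-O3 with a bond order of 0.46 at the transition state and Si1-C7 with a bond order of 0.47. Beside them I set C7-O3 with a bond order of 1.52. Now I ask how far each partner has come. Si1-O3 stands at 65% of its change in bond order. Si1-C7 stands at 52% of its change in bond order. The two forming and breaking bonds have made 58% of their change in bond order on average. Concerning the position of the saddle point, the blind forecast that the transition state would be late does not hold: the saddle point is central.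

I check the atoms as well, each at both places on the path. Silicon carries a charge of 0.54 e on Si1 at the reactant end of the path, then a charge of 0.81 e on Si1 at the transition state. Oxygen carries a charge of -0.38 e on O3 at the reactant end of the path, then a charge of -0.47 e on O3 at the transition state. The carbon carries a charge of 0.13 e on C7 at the reactant end of the path, then a charge of 0.02 e on C7 at the transition state.

One question about the route remains before any energy. The path has a single stage.

Energy is the last thing I need. Unless something else is named, an energy here is a free energy (low modes after Grimme, 1 atm) at B3LYP-D3(BJ)/def2-TZVP on geometries from B3LYP-D3(BJ)/def2-SVP in the gas phase, and a barrier is counted from the reactant at its lowest located minimum. For the step as a whole, I take a reaction energy of 29.0 kcal/mol in free energy (low modes after Grimme, 1 atm) between the separate, relaxed molecules of the two sides at B3LYP-D3(BJ)/def2-TZVP//B3LYP-D3(BJ)/def2-SVP in the gas phase. The climb itself comes out as a barrier in free energy (low modes after Grimme, 1 atm) above the reactant at its lowest located minimum at B3LYP-D3(BJ)/def2-TZVP//B3LYP-D3(BJ)/def2-SVP in the gas phase that comes to 32.1 kcal/mol. The blind forecast of 28.0 kcal/mol for the barrier in free energy (low modes after Grimme, 1 atm) above the reactant at its lowest located minimum at B3LYP-D3(BJ)/def2-TZVP//B3LYP-D3(BJ)/def2-SVP in the gas phase was 4.1 kcal/mol too low.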